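What actually changes, bond by bond, when this ring gives up its two nitrogen atoms?

Let us start with the drawing and with which groups sit on or next to the reacting atoms: `C[C@H:4]1[CH:6]=[C:7](C(F)F)[CH2:1][N:9]=[N:3]1>>C/[CH:4]=[CH:6]/[C:7](C(F)F)=[CH2:1].[N:9]#[N:3]`. The step drawn here, read from left to right, is a retro-Diels-Alder loss of dinitrogen from a 3,6-dihydropyridazine to a diene.

The reactant `C[C@H:4]1[CH:6]=[C:7](C(F)F)[CH2:1][N:9]=[N:3]1` is a six-membered ring, and you can read round it: C4, C6, C7, C1, N9, N3, and back to C4. Look at the two carbons attached to the nitrogens. C4 bears a methyl group and one hydrogen and is a stereocentre as drawn, while C1 is a ring methylene with two hydrogens. N3 and N9 bear nothing beyond their ring neighbours, and they share a double bond. On the far side of the ring lies the carbon-carbon double bond C6-C7. C6 bears one hydrogen. C7 bears the difluoromethyl group, and C7 is bonded directly to C1.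

Two bonds break: C4-N3 and C1-N9. These are the two ring bonds from carbon to nitrogen, and with them the ring opens at both ends of the nitrogen pair. N9-N3 rises to a triple bond, C4-C6 rises to a double bond, C7-C1 rises to a double bond, and C6-C7 drops to a single bond. The bonds that attach the methyl group to C4 and the difluoromethyl group to C7 stay as drawn.

The products are dinitrogen, `N#N`, and the open-chain diene `[CH2:1]=[C:7](/[CH:6]=[CH:4]/C)C(F)F`. New in the diene are its two double bonds, linked through C6-C7: C4 is now a doubly bonded carbon bearing methyl and hydrogen, drawn trans across C4-C6, and C1 is a terminal methylene.

Both barriers count from the reactant at its lowest located minimum, at B3LYP-D3(BJ)/def2-SVP in the gas phase, with geometries and harmonic frequencies of that level; in this class one molecule passes through the saddle point. Added here is the change in zero-point energy, the energy that a molecule's vibrations keep even at absolute zero. In electronic energy 9.1 kcal/mol, with zero-point energy 7.2 kcal/mol: this reaction's correction comes to -1.9 kcal/mol. Four in five of 337 counted reactions of the class show a correction from -2.0 kcal/mol to -1.6 kcal/mol, median -1.8 kcal/mol. What to try on a further reaction of the class: take off 1.8 kcal/mol, allow a margin of 0.2 kcal/mol; at least four cases in five stayed inside that. Here: 9.1 kcal/mol less 1.8 kcal/mol leaves 7.3 kcal/mol, against 7.2 kcal/mol computed: 0.1 kcal/mol apart, inside the margin.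

How often such an estimate holds was counted on some computed cases of the class; for further cases it may hold less often.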